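In `CN[C:8](N)=[N+:4]=[CH-:5].C[CH3:3]>>CN[CH:8](N)/[N:4]=[CH:5]\[CH2:3]C`, C3-C5 and C8-H3 have to be made and C3-H3 has to be broken, but what does that take?

A carbon-carbon bond forms, a carbon-hydrogen bond forms, a carbon-hydrogen bond breaks and a carbon-nitrogen double bond becomes a single bond: this step and the other members of its class, steps that start from two molecules, taken from a public data set and computed anew, share this pattern of bonds. The class takes in which changing bonds share an atom and leaves out all else in a structure; in size the members go up to 10 non-hydrogen atoms.

Let us read the two molecules in turn, starting with the one that holds C8. Its reacting atoms form an open chain of three, with N4 in the middle and a double bond from N4 to each of C8 and C5. As drawn, N4 bears a formal positive charge and C5 a formal negative charge. C5 carries one hydrogen at the end of the chain. At the other end, C8 carries an amino group and a methylamino group, and it has no hydrogen of its own.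

The second molecule is ethane. Its C3 carries H3, two further hydrogens and the other carbon, which is a methyl group.

Ethane is divided across the ends of the chain. C3-H3 breaks, and its two atoms part company: C3 goes to C5, where the new C3-C5 bond forms, and H3 goes to C8, where the new C8-H3 bond forms. C8-N4 drops to a single bond.

In the product, C5 bears an ethyl group and its one hydrogen, C8 bears the former H3 beside its two nitrogen groups, and the formal charges are gone.

In this class two molecules meet at the saddle point; level, geometries and harmonic frequencies: B3LYP-D3(BJ)/def2-SVP; ideal gases, 298.15 K, 1 atm each; barriers count from the separated molecules. From electronic to Gibbs free energy a barrier adds three changes: zero-point energy, thermal enthalpy, and entropy times minus the temperature. This step's barrier: 42.1 kcal/mol in electronic energy, 51.1 kcal/mol in free energy; the correction is +9.0 kcal/mol. By itself the entropy term is +10.7 kcal/mol: two molecules that moved freely are one unit at the saddle point, and that motion is now vibration. Over 64 counted steps of the class: a median correction of +9.7 kcal/mol, +8.0 kcal/mol to +11.4 kcal/mol for four in five; this step's correction lies inside that range. To estimate a further step of this class, add 9.7 kcal/mol to its electronic barrier and expect to be within 1.7 kcal/mol, as for at least four in five counted steps. On this step the rule predicts 51.8 kcal/mol, the calculation finds 51.1 kcal/mol, 0.7 kcal/mol away, inside the margin.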